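`O[CH2:6]O.O=[C:2](O)[NH2:4]`

Look at the ring of four reacting atoms at the saddle point, C2, N4, H6 and C6, and at the reaction drawn around them: `O[CH2:6]O.O=[C:2](O)[NH2:4]>>O=[C:2](O)[CH:6](O)O.[NH3:4]`. The steps of one class all share one pattern of changing bonds between the same elements; in this step a carbon-carbon bond forms, a hydrogen-nitrogen bond forms, a carbon-hydrogen bond breaks and a carbon-nitrogen bond breaks; the members are steps that start from two molecules, taken from a public data set and computed anew. The class takes in which changing bonds share an atom and leaves out all else in a structure; in size the members go up to 10 non-hydrogen atoms. What stands on the left? One molecule is methanediol: its carbon C6 carries two hydroxyl groups and two hydrogens, and one of those hydrogens is H6. The other is carbamic acid: its carbon C2 carries a doubly bonded oxygen, a hydroxyl group and the amino nitrogen N4, which bears two hydrogens of its own. Which bonds change? At C6, C6-H6 breaks and C6-C2 forms. At N4, C2-N4 breaks and H6-N4 forms. What is new on the right? The new bond C6-C2 joins the two carbons into one molecule, a two-carbon acid: C6 now bears two hydroxyl groups, one hydrogen and C2, and C2 bears C6 where N4 stood, beside its doubly bonded oxygen and its hydroxyl group. N4 now bears the former H6 as a third hydrogen, and that is ammonia, the other product. In this class two molecules meet at the saddle point; its barriers here are measured from the separated molecules, at B3LYP-D3(BJ)/def2-SVP, gas phase, on that level's own geometries and harmonic frequencies. A barrier with zero-point energy is the electronic barrier plus the change in the energy that vibrations retain at absolute zero. The electronic barrier of this step, 77.7 kcal/mol, becomes 75.1 kcal/mol with zero-point energy: the correction amounts to -2.6 kcal/mol. The class is counted over 130 steps: their median correction is -1.6 kcal/mol, and four in five of them fall between -2.6 kcal/mol and -0.4 kcal/mol; the step told here lies at the lower end of that range. To estimate a further step of this class, take 1.6 kcal/mol off its electronic barrier and expect to be within 1.2 kcal/mol, as for at least four in five counted steps. What the median correction gives here, 76.1 kcal/mol, misses the computed 75.1 kcal/mol by 1.0 kcal/mol: inside the margin. With the geometries unchanged, a better level, ωB97M-V/def2-TZVP, gives this step an electronic barrier of 84.7 kcal/mol.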